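`C[C@@H:6]1[CH:1]=[CH:7][S:5]1`

A methyl group sits on C6, the saturated ring carbon bonded to S5, and C1 and C7 each carry one hydrogen. The reactant is a four-membered ring that contains one sulfur atom. The reaction as drawn is `C[C@@H:6]1[CH:1]=[CH:7][S:5]1>>C/[CH:6]=[CH:1]/[CH:7]=[S:5]`. As drawn, from left to right, this step is a four-electron ring opening of a 2H-thiete. Read off the two sides, S5-C6 breaks, C1-C6 rises to a double bond, S5-C7 rises to a double bond and C7-C1 drops to a single bond. The product is an open chain: C6 keeps its methyl group, and S5 stands at the far end, on C7.

The forecaster reasoned that the barrier should stay below that of an all-carbon cyclobutene opening. It argued that the long sulfur-carbon bond would be comparatively weak. The methyl group on C6 should also help by stabilising the radical-like or cationic character developing at that carbon. The forecaster assumed that opening the four-membered ring would be the main driving force. The forecaster reasoned that the new carbon-sulfur pi bond would be weaker than the lost carbon-carbon pi bond. That trade should give back part of the gain, and the step should end moderately downhill.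

How high is the climb? Unless something else is named, an energy here is an electronic energy at ωB97M-V/def2-TZVP on geometries from B3LYP-D3(BJ)/def2-SVP in the gas phase, and a barrier is counted from the reactant at its lowest located minimum. For this opening the calculation finds a barrier in electronic energy above the reactant at its lowest located minimum at ωB97M-V/def2-TZVP//B3LYP-D3(BJ)/def2-SVP in the gas phase that comes to 26.5 kcal/mol. The blind forecast of 31.0 kcal/mol for the barrier in electronic energy above the reactant at its lowest located minimum at ωB97M-V/def2-TZVP//B3LYP-D3(BJ)/def2-SVP in the gas phase lies 4.5 kcal/mol over the calculated value.

The count can begin at a second starting point. That choice yields a barrier in electronic energy above the minimum at the reactant end of the path at ωB97M-V/def2-TZVP//B3LYP-D3(BJ)/def2-SVP in the gas phase that comes to 26.5 kcal/mol.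

The level of theory comes next, with the geometries left untouched. With the saddle point and the minima on both sides kept as optimised at B3LYP-D3(BJ)/def2-SVP, the barrier in electronic energy above the reactant at its lowest located minimum in the gas phase comes to 20.8 kcal/mol at B3LYP-D3(BJ)/def2-SVP, 20.1 kcal/mol at B3LYP/6-31G(d), 20.4 kcal/mol at B3LYP-D3(BJ)/6-31G(d), 25.5 kcal/mol at ωB97X-D/6-311+G(d,p) and 26.5 kcal/mol at ωB97M-V/def2-TZVP. Each change can also be read as a shift from the level on which the geometries were optimised. In electronic energy in the gas phase, the change from B3LYP-D3(BJ)/def2-SVP to B3LYP/6-31G(d)//B3LYP-D3(BJ)/def2-SVP moves the barrier, counted from the reactant at its lowest located minimum, by 0.7 kcal/mol, which counts as about the same. Likewise, in electronic energy in the gas phase, the change from B3LYP-D3(BJ)/def2-SVP to B3LYP-D3(BJ)/6-31G(d)//B3LYP-D3(BJ)/def2-SVP moves the barrier, counted from the reactant at its lowest located minimum, by 0.4 kcal/mol, which counts as about the same. In the third comparison, in electronic energy in the gas phase, the change from B3LYP-D3(BJ)/def2-SVP to ωB97X-D/6-311+G(d,p)//B3LYP-D3(BJ)/def2-SVP raises the barrier, counted from the reactant at its lowest located minimum, by 4.6 kcal/mol.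

The continuum media come last. Going from the gas phase to a conductor-like polarizable continuum model of acetonitrile at B3LYP-D3(BJ)/def2-SVP, in electronic energy, lowers the barrier, counted from the reactant at its lowest located minimum, by 1.7 kcal/mol, and going from the gas phase to the SMD (solvation model based on density) continuum model of acetonitrile at B3LYP-D3(BJ)/def2-SVP, in electronic energy, lowers the barrier, counted from the reactant at its lowest located minimum, by 1.7 kcal/mol. In the same way, going from the gas phase to a conductor-like polarizable continuum model of toluene at B3LYP-D3(BJ)/def2-SVP, in electronic energy, moves the barrier, counted from the reactant at its lowest located minimum, by 0.8 kcal/mol, which counts as about the same, and going from the gas phase to the SMD (solvation model based on density) continuum model of toluene at B3LYP-D3(BJ)/def2-SVP, in electronic energy, moves the barrier, counted from the reactant at its lowest located minimum, by 1.0 kcal/mol, which counts as about the same.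

The path ends at `C/C=C/C=S`, and the remaining question is where that end lies in energy. The calculation arrives at a reaction energy of -3.0 kcal/mol in electronic energy between the minima at the two ends of the path at ωB97M-V/def2-TZVP//B3LYP-D3(BJ)/def2-SVP in the gas phase. Beside it stands a reaction energy of -9.2 kcal/mol in electronic energy between the minima at the two ends of the path at B3LYP-D3(BJ)/def2-SVP in the gas phase. A further figure is a reaction energy of -5.1 kcal/mol in electronic energy between the separate, relaxed molecules of the two sides at ωB97M-V/def2-TZVP//B3LYP-D3(BJ)/def2-SVP in the gas phase. The blind forecast of -6.0 kcal/mol for the reaction energy in electronic energy between the separate, relaxed molecules of the two sides at ωB97M-V/def2-TZVP//B3LYP-D3(BJ)/def2-SVP in the gas phase lies 0.9 kcal/mol under the calculated value and counts as a hit.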